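Given `C[C@]1(O)C[C@H]([C@@H]2C([C@:9](OCC(F)(F)F)([O-:1])[NH2+:6]CCC)=CO[C@H]([C@@H]21)O[C@H]1[C@@H]([C@@H](O)[C@H](O)[C@@H](COC=O)O1)O)O.c1[c:5](=[O:4])[nH:8]ccc1>>[C@H]1(O)[C@@H]2C(=CO[C@@H](O[C@@H]3O[C@@H]([C@@H](O)[C@@H]([C@H]3O)O)COC=O)[C@@H]2[C@@](C1)(C)O)[C@@:9]([OH:1])(OCC(F)(F)F)[NH:6]CCC.[OH:4][c:5]1cccc[n:8]1`, the forecaster reasoned that the pyridone would bridge the two charged ends of the substrate. The forecaster argued that the amide-like edge of the pyridone would span O1 and H6. The forecaster judged the charge-separated substrate to be very unstable. It thought the alkoxide at O1 a strong base that the trifluoroethoxy group would temper only somewhat. The forecaster assumed that the heavy atoms would need to move only enough to draw the two ends closer. It judged that zero-point loss in the two stretching modes would bring the electronic barrier down, and that the tightened ring would add an entropic cost.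

The forecaster expected the two transfers to be out of balance at the saddle point. The alkoxide should pull H8 first and leave the pyridone with anionic character. That anionic ring should then pull H6 from N6. The forecaster reasoned that H8 would lie largely on O1, so that O1-H8 would come close to a stretched hydroxyl bond. It expected H6-O4 to be the longer of the two forming bonds.

What happens here is a proton relay by way of 2-pyridone that turns a zwitterionic tetrahedral adduct into the neutral form.

In the reactants, N6 bears H6 and is bonded to C9, which also carries the alkoxide oxygen O1; in the pyridone, N8 bears H8 and C5 carries O4. In the products, the former H8 is bonded to O1 and the former H6 to O4, so two bonds form and two break. The drawings fix which atoms change partners and nothing of lengths or energies.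

The reactant geometry has N6-H6 of length 1.05 Å at the reactant end of the path and N8-H8 at 1.04 Å at the path's reactant end. The product geometry has O1-H8 of length 0.99 Å at the product end and H6-O4 at 1.00 Å at the path's product end. The saddle point has O1-H8 at 1.14 Å at the saddle point, and the forecast of 1.10 Å for O1-H8 lay 0.04 Å too short. At O4, the computed structure has H6-O4 at 1.36 Å at the transition state; the forecast of 1.40 Å for H6-O4 proved 0.04 Å too long. Of the two bonds that break, N6-H6 in the transition state, 1.16 Å, is shorter than N8-H8, 1.36 Å.

GFN2-xTB provided the Wiberg bond orders. The two bonds that form appear at the saddle point with a bond order of 0.51 for O1-H8 at the transition state and a bond order of 0.29 for H6-O4. The two that break appear with a bond order of 0.59 for N6-H6 and a bond order of 0.35 for N8-H8. Among the heavy atoms, the computation shows a bond order of 1.12 for C9-O1 and a bond order of 1.35 for O4-C5.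

The energies come next, and what stands behind them deserves stating precisely.

A neural network potential named OrbMol v2 gave structures and energies.

Gas-phase free energy (low modes treated after Grimme, at 298 K and 1 atm) is meant, measured from the starting minimum, unless noted; at the start of the path the molecules lie together as one complex.

The step comes out with a -1.0 kcal/mol reaction energy between the minima at either end, with the products together as one complex. Its saddle point gives a barrier that comes to 2.7 kcal/mol, and the blind guess of 3.0 kcal/mol for the barrier ended up 0.3 kcal/mol too high. One starting conformer underlies the barrier. The potential mimics ωB97M-V/def2-TZVPD. The energy of the saddle point was lowered by three tenths of a kcal/mol, a shift fitted to DFT on steps of this kind.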